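`N#C[C@@H:4]1[C:6](=O)[CH:9]=[C:7]1c1ncco1`

C6-C4 breaks, and no new bond forms between atoms that are apart in the reactant. C6-C9 rises to a double bond, C7-C4 rises to a double bond, and C9-C7 drops to a single bond. With its atoms labelled, the whole change reads `N#C[C@@H:4]1[C:6](=O)[CH:9]=[C:7]1c1ncco1>>N#C/[CH:4]=[C:7](\c1ncco1)[CH:9]=[C:6]=O`.

The reactant `N#C[C@@H:4]1[C:6](=O)[CH:9]=[C:7]1c1ncco1` is a ketone built on a four-membered carbon ring that holds one double bond. Going round this ring, C4 is joined to C6, C6 to C9, C9 to C7, and C7 back to C4. C6 carries the ketone oxygen. C9 and C7 are the doubly bonded pair of the ring: C9 bears a hydrogen, and C7 bears an oxazole ring, attached through the carbon that lies between the oxygen and the nitrogen of that ring. C4 is the stereocentre of the molecule, with a hydrogen and a cyano group on it. The cyano group therefore sits directly on one end of the breaking bond, and the oxazole ring sits on the neighbouring atom C7, which is bonded to C4.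

The product `N#C/[CH:4]=[C:7](/[CH:9]=[C:6]=O)c1ncco1` is open-chain, with the four former ring carbons in the sequence C4, C7, C9, C6. C6 now stands at the end of the chain, doubly bonded to C9 on one side and to the oxygen on the other, so that the chain ends in two cumulated double bonds. The cyano group stays on C4, which keeps its hydrogen and has lost its stereocentre. The oxazole ring stays on C7, and C9 keeps its hydrogen. As drawn, the cyano group and the oxazole ring stand cis across the double bond between C4 and C7. The oxazole ring is drawn the same on both sides of the reaction, and reactant and product are isomers.

45 reactions that we have computed ourselves make up a card of this reaction's class: each, as drawn, an electrocyclic ring opening of a cyclobutenone to a vinylketene, each with a path that joins its two ends; all of them lie outside the larger kinds of reactant in this class, and have an aryl or hetaryl group as their varied group. The level is ωB97M-V/def2-TZVP//B3LYP-D3(BJ)/def2-SVP in the gas phase, the energies are electronic, and a barrier counts from the minimum at the reactant end of the path. The card's median barrier is 26.0 kcal/mol, and eight of ten of its barriers lie between 21.7 kcal/mol and 32.7 kcal/mol. How far such an estimate carries, the members show: left out in turn and given the median of the others, they are missed by 3.2 kcal/mol on the mean; for 42% of them the estimate lies within two kcal/mol. The card's estimate for this reaction, made without it, comes to 26.0 kcal/mol. The calculation gives a barrier of 21.4 kcal/mol. Against the card's middle eight tenths this barrier lies under the span's lower end. The estimate came out 4.6 kcal/mol too high, a miss larger than the card's mean error of 3.2 kcal/mol. At the saddle point, for C6-C4 eight of ten of the card's reactions have 2.09 Å to 2.17 Å, the card estimates 2.13 Å, and the calculation gives 2.13 Å. Judged by how far the bond changes have come, the transition state is central.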